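Let me look at what is drawn. The ring is `Cl[C:8]1=[CH:7]C[CH:2]=[CH:1]1`. Chlorine sits on C8, and C8 is double-bonded to C7. C1 is single-bonded to C8 and double-bonded to C2. A methylene carbon joins C7 and C2, so C7 and C2 are the two ends of the diene. The chlorine stands next to C7, and C2 lies two bonds away from C8. The partner is `CC/[CH:9]=[N:3]/C`. C9 carries the ethyl group, N3 carries the methyl group, and C9-N3 is the double bond that reacts.

What must happen? Two bonds form, one from C9 and one from N3, and they go to the diene ends. I see a fork here. C9 can go to C7 or to C2. I write the meta pairing down: `Cl[C:8]1=[CH:7]C[CH:2]=[CH:1]1.CC/[CH:9]=[N:3]/C>>CC[C@@H:9]1[C@H:7]2C[C@H:2]([CH:1]=[C:8]2Cl)[N:3]1C`. There C7-C9 forms and C2-N3 forms. Now the para pairing: `Cl[C:8]1=[CH:7]C[CH:2]=[CH:1]1.CC/[CH:9]=[N:3]/C>>CC[C@@H:9]1[C@@H:2]2C[C@@H:7]([C:8](Cl)=[CH:1]2)[N:3]1C`. There C2-C9 forms and C7-N3 forms. In both pairings C9-N3 drops to a single bond, C7-C8 and C1-C2 drop to single bonds, and C1-C8 rises to a double bond. At each transition state the reacting atoms form a ring of six atoms.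

Each pairing splits again, and the split goes by name. The endo meta product is `CC[C@@H:9]1[C@H:7]2C[C@H:2]([CH:1]=[C:8]2Cl)[N:3]1C` and the exo meta product is `CC[C@H:9]1[C@H:7]2C[C@H:2]([CH:1]=[C:8]2Cl)[N:3]1C`. They differ at C9 alone. The exo para product is `CC[C@@H:9]1[C@H:2]2[CH:1]=[C:8](Cl)[C@H:7](C2)[N:3]1C` and the endo para product is `CC[C@H:9]1[C@H:2]2[CH:1]=[C:8](Cl)[C@H:7](C2)[N:3]1C`. These two also differ at C9 alone. That makes four paths from one pair of molecules.

What would one expect from these structures? The forecaster reasoned that chlorine on C8 would enlarge the coefficient at C7 through its lone pairs. It reasoned that the electrophilic C9 should go to C7 and that N3 should go to the remote C2. The forecaster argued that nitrogen at C7 would set its lone pair against the chlorine. Meta paths were expected to lie below para paths for either approach. The forecaster assumed that the larger ethyl group would prefer the open exo position. It expected exo paths below endo paths, and it judged that this effect would outweigh the meta-para one.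

The setting, unless another is named: electronic energy, ωB97M-V/def2-TZVP//B3LYP-D3(BJ)/def2-SVP, the gas phase, with a barrier measured from the separated molecules. On the four barriers, the blind forecast that the barriers would rise in the order the exo meta path, the exo para path, the endo meta path and the endo para path holds as far as the calculation tells them apart: in rising order of the barrier in electronic energy above the separated molecules at ωB97M-V/def2-TZVP//B3LYP-D3(BJ)/def2-SVP in the gas phase: the exo meta path, 23.9 kcal/mol, and the exo para path, 24.8 kcal/mol, about the same; the endo meta path, 26.6 kcal/mol; the endo para path, 27.8 kcal/mol.

I stay with the two exo paths for a moment. The barrier in electronic energy above the separated molecules at ωB97M-V/def2-TZVP//B3LYP-D3(BJ)/def2-SVP in the gas phase of the exo meta path and that of the exo para path lie 0.9 kcal/mol apart, which counts as about the same. The exo meta path and the exo para path lie too close to name a winner. I accept that and move on to the endo paths. The barrier in electronic energy above the separated molecules at ωB97M-V/def2-TZVP//B3LYP-D3(BJ)/def2-SVP in the gas phase of the exo meta path lies 2.7 kcal/mol below that of the endo meta path. The barrier in electronic energy above the separated molecules at ωB97M-V/def2-TZVP//B3LYP-D3(BJ)/def2-SVP in the gas phase of the endo para path lies 3.9 kcal/mol above that of the exo meta path.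

Now I go inside the transition states. Bond orders are Wiberg bond orders in the IAO basis, at B3LYP-D3(BJ)/def2-SVP. Where on the path do they stand? The transition state is central in all four paths.

I take the paths one at a time, in the order I drew them. C7-C9 stands at 47% of its change in bond order at the transition state of the endo meta path, and C2-N3 stands at 42% of its change in bond order. The two forming bonds have made 45% of their change in bond order on average, with a synchronicity of 0.94 at the transition state of the endo meta path.

The para pairing comes next, in its exo form. C2-C9 stands at 46% of its change in bond order at the transition state of the exo para path, and C7-N3 stands at 41% of its change in bond order. The two forming bonds have made 43% of their change in bond order on average, with a synchronicity of 0.94 at the transition state of the exo para path.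

Back to the meta pairing, now in its exo form. C7-C9 stands at 47% of its change in bond order at the transition state of the exo meta path, and C2-N3 stands at 39% of its change in bond order. The two forming bonds have made 43% of their change in bond order on average, with a synchronicity of 0.91 at the transition state of the exo meta path.

Then the para pairing in its endo form. C2-C9 stands at 47% of its change in bond order at the transition state of the endo para path, and C7-N3 stands at 43% of its change in bond order. At the transition state of the endo para path, C2-C9 and C7-N3 are about equally far along. The two forming bonds have made 45% of their change in bond order on average at the transition state of the endo para path, with a synchronicity of 0.95 at the transition state of the endo para path.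

One check remains on the heights, with the method that gave the geometries. I note a barrier on the endo meta path of 21.7 kcal/mol in electronic energy above the separated molecules at B3LYP-D3(BJ)/def2-SVP in the gas phase, and beside it a barrier on the exo para path of 19.9 kcal/mol in electronic energy above the separated molecules at B3LYP-D3(BJ)/def2-SVP in the gas phase. I also note a barrier on the exo meta path of 19.3 kcal/mol in electronic energy above the separated molecules at B3LYP-D3(BJ)/def2-SVP in the gas phase, and beside it a barrier on the endo para path of 23.2 kcal/mol in electronic energy above the separated molecules at B3LYP-D3(BJ)/def2-SVP in the gas phase.

Now I go to the far side of each path, to the four products I drew. The calculation sets them out like this: in rising order of the reaction energy in electronic energy between the separate, relaxed molecules of the two sides at ωB97M-V/def2-TZVP//B3LYP-D3(BJ)/def2-SVP in the gas phase: the exo para path, -18.9 kcal/mol, and the exo meta path, -18.6 kcal/mol, about the same; the endo meta path, -16.8 kcal/mol, and the endo para path, -15.8 kcal/mol, about the same.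

Does the reaction energy go along with the barrier here?

Among the four paths, in every pair that differs in both, the lower barrier in electronic energy above the separated molecules at ωB97M-V/def2-TZVP//B3LYP-D3(BJ)/def2-SVP in the gas phase goes with the lower reaction energy between the separate, relaxed molecules of the two sides; in one further pair the barrier differs though the reaction energy does not.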